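`CC/[CH:1]=[N+:3](/C)[O-:6].N#CC[C:8]#[CH:4]`

Let us start with what has to be made and what has to give way: C1-C8 and O6-C4 are the two bonds that form, and you can read both off the reaction as drawn, `CC/[CH:1]=[N+:3](/C)[O-:6].N#CC[C:8]#[CH:4]>>CC[C@H:1]1[N:3](C)[O:6][CH:4]=[C:8]1CC#N`. As drawn, from left to right, this step is a 1,3-dipolar cycloaddition of a nitrone to an alkyne.

What do you see on the left? C1 is the carbon of the carbon-nitrogen double bond, and it bears an ethyl group and a hydrogen. N3 carries a methyl group and O6, with a formal plus charge on N3 and a formal minus charge on O6. In the other partner, C4 is the end carbon of the triple bond and holds a hydrogen, while C8 bears the cyanomethyl group.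

And on the right? The formal charges are gone. C1-N3 drops to a single bond, and C8-C4 is now a double bond where the left side has a triple bond. Every atom pair bonded on the left stays bonded on the right, so nothing comes apart in the drawing. Walk around the new ring and you count five atoms: C1, N3, O6, C4 and C8. The ethyl group still sits on C1, and the cyanomethyl group still sits on C8.

You need two conventions for what comes now. For the energies, the setting, unless another is named: electronic energy, B3LYP-D3(BJ)/def2-SVP, the gas phase, with a barrier measured from the complex of the two partners. For the bonds, the bond orders are of Wiberg's kind, in the IAO basis.

Now take the computed path from the left side of the drawing, and look at the atom pairs C1 with C8 and O6 with C4: once 1% of the stretch of the path in which the bonds change lies behind, the electronic energy at B3LYP-D3(BJ)/def2-SVP in the gas phase has come to 7.6 kcal/mol above the complex of the two partners; C1-C8 measures 2.73 Å (bond order 0.05), O6-C4 measures 2.46 Å (0.07).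

Where does the transition state lie? The transition state comes at 41% of the stretch of the path in which the bonds change.

How high is it? The climb comes out as a barrier of 16.8 kcal/mol in electronic energy above the complex of the two partners at B3LYP-D3(BJ)/def2-SVP in the gas phase. Right beside it stands a barrier of 19.7 kcal/mol in electronic energy above the complex of the two partners at ωB97M-V/def2-TZVP//B3LYP-D3(BJ)/def2-SVP in the gas phase.

How far have the two forming bonds come at that point? At the transition state the two forming bonds stand, on average, at 31% of their change in bond order; under 40% counts as early and over 60% as late, so it is early; the per cent of the stretch measures something else, the place on the way.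

The path runs in one stage.

Go on along the path and look at the same atom pairs again, C1 with C8 and O6 with C4: once 74% of the stretch of the path in which the bonds change lies behind, the electronic energy at B3LYP-D3(BJ)/def2-SVP in the gas phase has come to 2.6 kcal/mol below the complex of the two partners; C1-C8 measures 1.83 Å (bond order 0.77), O6-C4 measures 1.73 Å (0.77).

Mind you, at 74% of that stretch the path is not yet at its end: the energy there lies 39.8 kcal/mol above the minimum at the product end of the path. For the whole step, the calculation gives a reaction energy of -42.4 kcal/mol in electronic energy between the minima at the two ends of the path at B3LYP-D3(BJ)/def2-SVP in the gas phase.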